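`O=C1CC[N+:4](=[CH2:6])[N-:2]1.CN(C)C(=O)[CH:9]=[CH2:5]>>CN(C)C(=O)[C@@H:9]1[CH2:6][N:4]2CCC(=O)[N:2]2[CH2:5]1`

`O=C1CC[N+:4](=[CH2:6])[N-:2]1.CC(C)O[CH:9]=[CH2:5]>>CC(C)O[C@@H:9]1[CH2:6][N:4]2CCC(=O)[N:2]2[CH2:5]1`

The two reactions shown share their class: either one, taken from left to right as drawn, is a 1,3-dipolar cycloaddition of an azomethine imine to an alkene.

One change between the two drawings: the group on C9, a dimethylcarbamoyl group in the dimethylcarbamoyl member, joined through its carbonyl carbon, and an isopropoxy group in the isopropoxy member, joined through its oxygen. Note for later: C9 is itself an atom whose bonds change, so the group stands directly on a reacting atom, on the left-hand side and on the right-hand side alike.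

Left-hand side, both members: two molecules. One is the azomethine imine, a five-membered ring holding a carbonyl group. In it, N2 carries the negative charge and N4 the positive charge, and N4 has a double bond out to the methylene carbon C6. The other is the alkene, with C9 double-bonded to the methylene end C5.

Right-hand side: one uncharged molecule, two five-membered rings sharing their nitrogen-nitrogen bond.

New on the right are C6-C9 and N2-C5. C6-N4 drops to a single bond, and C9-C5 drops to a single bond. No bond between two atoms is gone outright.

Reactants and products keep their gas-phase structures, and the solvent model is applied to these in a single-point calculation; both reaction energies are defined alike: the difference between the separate, relaxed molecules of the two sides, with the left-hand side subtracted; two reaction energies within 1.0 kcal/mol of each other are too close to call; otherwise the more negative one is named as the lower; only the medium changes; the reaction energies stay electronic and at B3LYP-D3(BJ)/def2-SVP.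

In the gas phase, -42.5 kcal/mol is computed as the reaction energy of the dimethylcarbamoyl member, -39.2 kcal/mol as that of the isopropoxy member: the dimethylcarbamoyl member is lower in reaction energy by 3.3 kcal/mol.

For the reaction energy in a conductor-like polarizable continuum model of toluene the calculation returns -39.1 kcal/mol for the dimethylcarbamoyl member and -35.5 kcal/mol for the isopropoxy member: the dimethylcarbamoyl member is lower in reaction energy by 3.6 kcal/mol.

On paper, the isopropoxy member's reaction forwards and the dimethylcarbamoyl member's backwards add up to an exchange, whose energy is the isopropoxy member's reaction energy less the dimethylcarbamoyl member's.

From the gas phase to the conductor-like model of toluene, +3.4 kcal/mol is the shift of the dimethylcarbamoyl member's reaction energy and +3.7 kcal/mol that of the isopropoxy member's; the difference was +3.3 kcal/mol and becomes +3.6 kcal/mol: a change of 0.3 kcal/mol.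

For this class the count runs over 288 pairs, which draw on 303 reactions: a pair's difference changes by a median of 0.4 kcal/mol, against 2.9 kcal/mol for a reaction energy alone, both as sizes; in eight pairs out of ten the change is 0.8 kcal/mol or less; of 200 pairs with a lower member in the gas phase, that member is still the lower in the conductor-like model of toluene in 184, the other one in none, and the call is too close in 16; this pair was itself counted for the class.

If a further pair from the class is to be judged, carry the difference in the gas phase over unchanged; eight times out of ten the difference in the conductor-like model of toluene lies within 0.8 kcal/mol of that; of the 200 ranked pairs the ranking survives in 184; a difference changes by 0.4 kcal/mol in the median, a reaction energy on its own shifts by 2.9 kcal/mol: at least twice as much; the accuracy of the continuum model is not what these counts test.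

This pair: a change of 0.3 kcal/mol in the difference, within the 0.8 kcal/mol that covers eight pairs in ten; and the dimethylcarbamoyl member keeps the lower reaction energy from the gas phase to the conductor-like model of toluene.

How often such an estimate holds was counted on some computed cases of the class; for further cases it may hold less often.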